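`CS[C:4](=[S:9])[O:7][CH2:1][CH2:3]C[Si](C)(C)C>>CS[C:4]([SH:9])=[O:7].C[Si](C)(C)C[CH:3]=[CH2:1]`

`CS[C:4](=[S:9])[O:7][CH2:1][CH2:3]CC#N>>CS[C:4]([SH:9])=[O:7].N#CC[CH:3]=[CH2:1]`

Taken from left to right as drawn, the one reaction is a Chugaev elimination and so is the other.

The single change between the two structures is the group on C3: a (trimethylsilyl)methyl group in the (trimethylsilyl)methyl member, a cyanomethyl group in the cyanomethyl member. The left-hand side of each reaction holds one molecule. In it, C4 carries a methylthio group, S9 and O7; O7 is joined to C1, and C1 to C3, which bears H3 and the changed group. The right-hand side holds two molecules. One, common to both members, has C4 bonded to the methylthio group, to O7 and to S9. The other is an alkene built from C1, C3 and the changed group. The H3-S9 bond is new on the right-hand side. The H3-C3 and C1-O7 bonds are gone. C3-C1 rises to a double bond, O7-C4 rises to a double bond, and C4-S9 drops to a single bond. The changed group stands directly on C3 on both sides, and C3 is an atom whose bonds change. The group's methylene carbon is bonded to C3; the silicon atom in the one member and the nitrile carbon in the other lie two bonds from C3.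

A difference of 1.0 kcal/mol or less is too close to call; above that, the lower reaction energy is the more negative or less positive one; either member's reaction energy is a difference between the separate, relaxed molecules of the two sides: right-hand side less left-hand side; the reaction energies compared come from the single level B3LYP-D3(BJ)/def2-SVP, for the gas phase; the four numbers rest on the structures optimised at B3LYP-D3(BJ)/def2-SVP, on which the harmonic frequencies are computed at the same level; the conditions behind a free energy are an ideal gas at 1 atm for each molecule, and 298.15 K; where one molecule becomes two, vibration is traded for the free motion of a further molecule, and the entropy so gained puts the reaction energy in free energy below the electronic one.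

In electronic energy the reaction energy of the (trimethylsilyl)methyl member is 14.4 kcal/mol and that of the cyanomethyl member 16.0 kcal/mol; the (trimethylsilyl)methyl member's reaction energy is the lower of the two, by 1.6 kcal/mol.

Taken in free energy, the reaction energy is -5.0 kcal/mol in the (trimethylsilyl)methyl member's case and -2.4 kcal/mol in the cyanomethyl member's; the two differ by 2.6 kcal/mol, with the (trimethylsilyl)methyl member the lower.

On paper, the cyanomethyl member's reaction forwards and the (trimethylsilyl)methyl member's backwards add up to an exchange, whose energy is the cyanomethyl member's reaction energy less the (trimethylsilyl)methyl member's.

The (trimethylsilyl)methyl member's reaction energy shifts by -19.4 kcal/mol between electronic energy and free energy; the cyanomethyl member's shifts by -18.4 kcal/mol; that takes the difference from +1.6 kcal/mol to +2.6 kcal/mol: a change of 1.0 kcal/mol.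

The count for this class covers 75 pairs built from 92 reactions: a reaction energy shifts by 18.4 kcal/mol in the median, a difference by 0.6 kcal/mol (sizes only); eight in ten differences change by 0.9 kcal/mol at most; ranking is possible in electronic energy for 61 pairs: in free energy the ranking comes out the same in 57, opposite in none, too close to call in 4; that count includes this pair.

If a further pair from the class is to be judged, the difference in electronic energy is kept as the estimate in free energy, with 0.9 kcal/mol either way covering eight cases out of ten; the ranking is kept in 57 of 61 ranked pairs; for a single reaction energy the median shift is 18.4 kcal/mol, two times the difference's 0.6 kcal/mol or more; the counts compare one setting with the other and give no verdict on the harmonic treatment.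

For this pair the rule is off by 1.0 kcal/mol, a miss outside the 0.9 kcal/mol that covers eight pairs in ten; the ranking is the same both times: the (trimethylsilyl)methyl member lies lower in electronic energy and in free energy.

How often such an estimate holds was counted on some computed cases of the class; for further cases it may hold less often.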